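Which groups sit on the reacting atoms of `COCCC[C:3](C)([CH3:7])[S@:8](C)=[O:2]>>COCCC[C:3](C)=[CH2:7].C[S:8][OH:2]`?

The step drawn here, read from left to right, is a sulfoxide syn elimination.

C3 carries S8, two methyl groups, C7 being one of them, and a chain of three methylene units that ends in a methoxy group. S8 is the sulfoxide sulfur and a stereocentre as drawn, bearing O2, C3 and a methyl group. H7 is one of the three hydrogens on C7.

What stands on the product side? Two molecules stand there. `[CH2:7]=[C:3](C)CCCOC` is an alkene that carries the methoxy chain, with C3 and C7 as its double-bond carbons and C7 as a terminal methylene. `C[S:8][OH:2]` is methanesulfenic acid, with the former H7 on O2.

Which bonds are new, and which are gone? H7-O2 forms, joining the hydrogen from C7 to the sulfoxide oxygen. H7-C7 breaks. C3-S8 breaks, and this parts the carbon skeleton from the sulfur. C7-C3 rises to a double bond. The link between S8 and O2 is drawn double on the left and single on the right.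

How do the reacting atoms connect on the left? Read as a chain, they run O2, S8, C3, C7, H7, and the new bond joins the two ends of that chain.

The two reaction energies told here are taken between the separate, relaxed molecules of the two sides, as the product side's energy less the reactant side's; everything here is at B3LYP-D3(BJ)/def2-SVP in the gas phase, the geometries and harmonic frequencies too; throughout this class one molecule becomes two.

This step has an electronic reaction energy of 14.7 kcal/mol; with zero-point energy it stands at 11.3 kcal/mol: a correction of -3.4 kcal/mol.

Splitting one molecule into two turns some vibrations into free motion; each vibration holds zero-point energy even at absolute zero, and the product side carries less of that energy: the shortfall is the correction.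

Leaving the class aside and counting all 8,900 computed steps in which one molecule becomes two, none larger than 27 non-hydrogen atoms, the middle one of the corrections is -3.7 kcal/mol; four in five stay between -5.0 kcal/mol and -2.4 kcal/mol; for a step whose class is not counted, that gives the rule by the count of molecules: electronic reaction energy less 3.7 kcal/mol, margin 1.3 kcal/mol.

The 127 steps counted for this class have their median correction at -2.9 kcal/mol, and four in five of the corrections lie between -3.2 kcal/mol and -2.5 kcal/mol; the step told here stands under that range.

On a further step of the class the estimate of the reaction energy with zero-point energy is its electronic reaction energy less 2.9 kcal/mol, with a margin of 0.4 kcal/mol, and at least four in five of the counted corrections lie that near the median; both margins are on the correction between the two kinds of energy, neither on the level's own error.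

Worked on this step, the rule by the count of molecules gives 11.0 kcal/mol; the calculation has 11.3 kcal/mol; the two lie 0.3 kcal/mol apart, inside the count's margin of 1.3 kcal/mol.

With the class known, 14.7 kcal/mol less 2.9 kcal/mol comes to 11.8 kcal/mol, which leaves 0.5 kcal/mol to the computed 11.3 kcal/mol, outside the class's margin of 0.4 kcal/mol; here the rule by the count of molecules comes nearer.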